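Which bonds change in `[CH2:4]=[S+:9][O-:7].CCC(=O)/[CH:1]=[CH:6]\C>>CCC(=O)[C@H:1]1[CH2:4][S:9][O:7][C@H:6]1C`, and what does the barrier of this step come to in two kinds of calculation on one set of geometries? Two bonds have to be made, C4-C1 and O7-C6, and nothing drawn has to be broken outright: C4-S9 drops to a single bond and C1-C6 drops to a single bond. The step drawn here, read from left to right, is a 1,3-dipolar cycloaddition of a sulfine (a thiocarbonyl oxide) to an alkene. The sulfine is a chain of three atoms. C4 is a methylene end carrying two hydrogens and double-bonded to S9, which has a formal positive charge, and S9 holds O7, which has a formal negative charge. S9-O7 is drawn as a single bond on both sides of the arrow. The alkene partner is an open-chain ketone. C1 and C6 are its two alkene carbons, each with one hydrogen. C1 carries the acyl group, a carbonyl carbon with an ethyl group on it, and C6 carries a methyl group. The methyl group and the acyl group are drawn cis across C1-C6. The carbonyl group and the ethyl group take part in none of the bond changes as drawn. The two ends of the three-atom chain meet the two alkene carbons: the methylene carbon C4 joins C1, the acyl-bearing carbon, and O7 joins C6, the methyl-bearing carbon. At the saddle point the reacting atoms C1, C4, S9, O7 and C6 form a ring of five atoms, and the shape is exo, with the ketone's carbonyl group s-cis to the C1-C6 double bond. The product has a new saturated five-membered ring of three carbons, one sulfur and one oxygen, with sulfur and oxygen adjacent, and it carries no formal charges. C1 and C6 are drawn as stereocentres, C1 bearing the acyl group and C6 the methyl group. Both barriers are electronic energies in the gas phase, counted from the separated molecules, on geometries from B3LYP-D3(BJ)/def2-SVP. -8.3 kcal/mol: by so much this step's barrier moves from B3LYP/def2-SVP, 14.4 kcal/mol, to B3LYP-D3(BJ)/def2-SVP, 6.1 kcal/mol. The class's own record, 423 steps computed alike: a median move of -10.3 kcal/mol, eight of ten from -12.4 kcal/mol to -8.1 kcal/mol: this step lies inside that span. Add the class's median to a barrier at B3LYP/def2-SVP: in eight of ten or more of these steps the sum lay within 2.2 kcal/mol of the barrier at B3LYP-D3(BJ)/def2-SVP; on a next step of the class allow for as much. Tried on this step: 4.1 kcal/mol expected, 6.1 kcal/mol found at B3LYP-D3(BJ)/def2-SVP: off by 2.0 kcal/mol, inside the allowance. A basis as small as def2-SVP describes oxidised sulfur poorly. On the same geometries the more reliable ωB97M-V/def2-TZVP gives this step a barrier of 16.2 kcal/mol.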